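The forecaster thought of the tether as soon as it saw these structures: `c1coc(/[CH:5]=[CH:7]/CCC/[CH:3]=[CH:6]/[CH:8]=[CH2:2])n1>>c1coc([C@H:5]2[CH2:2][CH:8]=[CH:6][C@H:3]3CCC[C@@H:7]32)n1`. The step drawn here, read from left to right, is an intramolecular Diels-Alder reaction.

Read the drawing with me from the left. C2, C8, C6 and C3 make a chain of four carbons, with double bonds at C2-C8 and C6-C3. C5-C7 is a third double bond, and C5 carries the oxazole ring. Three methylene carbons link C7 to C3, and that chain is the tether. What has to change? Two bonds form, C2-C5 and C3-C7. C8-C6 rises to a double bond, and C2-C8, C6-C3 and C5-C7 each drop to a single bond. The product carries a six-membered ring fused to a five-membered ring, and the oxazole ring hangs on the six-membered one.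

What can you make of that from the drawing alone? The forecaster reasoned that the tether should hold C3 and C7 close together. It reasoned that C3-C7 would be the shorter of the two forming bonds. The forecaster argued that the oxazole ring would withdraw electron density from the C5-C7 double bond. It inferred that C2-C5 would be the longer bond. The forecaster judged that both effects would point the same way.

And how high a climb? The forecaster judged that the oxazole ring would be a weak activator of that double bond. It reasoned that the four-carbon unit would have to take up its planar s-cis form. It assumed that closing the five-membered ring would cost energy. The forecaster thought that the trans arrangement would add some twist in the tether. The forecaster inferred a figure for the barrier from these costs.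

What about the look of the transition state? The forecaster pictured partial bonding in balance with retained double-bond character. The forecaster concluded that the transition state would be central.

Now take the calculation, one item at a time. Is there an intermediate on the way? The path has a single stage.

Start with the two forming bonds at the saddle point. The optimised structure has a C2-C5 distance of 2.35 Å at the transition state. The forecast of 2.35 Å for C2-C5 is exactly the calculated value and counts as a hit. Turn to the other new bond, where you find a C3-C7 distance of 2.10 Å. The forecast of 2.15 Å for C3-C7 is 0.05 Å longer than the calculated value and counts as a hit. Hold those lengths beside a C2-C5 distance of 1.55 Å at the product end of the path and a C3-C7 distance of 1.53 Å.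

How high is the climb? For the energies, what follows is electronic energy with zero-point energy at ωB97M-V/def2-TZVP on geometries from B3LYP-D3(BJ)/def2-SVP in the gas phase, with each barrier counted from the reactant at its lowest located minimum, wherever nothing else is named. The calculation gives a barrier of 27.9 kcal/mol above the reactant at its lowest located minimum, in electronic energy with zero-point energy at ωB97M-V/def2-TZVP//B3LYP-D3(BJ)/def2-SVP in the gas phase. The blind forecast of 27.0 kcal/mol for the barrier in electronic energy with zero-point energy above the reactant at its lowest located minimum at ωB97M-V/def2-TZVP//B3LYP-D3(BJ)/def2-SVP in the gas phase lies 0.9 kcal/mol under the calculated value and counts as a hit. The step closes with a reaction energy that comes to -29.4 kcal/mol between the reactant and the product, each at its lowest located minimum, in electronic energy with zero-point energy at ωB97M-V/def2-TZVP//B3LYP-D3(BJ)/def2-SVP in the gas phase.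

What do the bonds look like at the top of that climb? The charges are IAO charges and the bond orders are of Wiberg's kind, in the IAO basis, at B3LYP-D3(BJ)/def2-SVP. The two new bonds appear as C2-C5 with a bond order of 0.32 at the transition state and C3-C7 with a bond order of 0.43. Along the four-carbon unit you read C2-C8 with a bond order of 1.52, C8-C6 with a bond order of 1.39 and C6-C3 with a bond order of 1.42. The double bond next to the oxazole ring shows C5-C7 with a bond order of 1.40.

Now read the four carbons that take part in the new bonds, in pairs. At one end of the four-carbon unit you have a charge of -0.28 e on C2 at the reactant end of the path beside a charge of -0.25 e on C2 at the transition state. At its other end you have a charge of -0.12 e on C3 at the reactant end of the path beside a charge of -0.09 e on C3 at the transition state. The carbon with the oxazole ring shows a charge of -0.18 e on C5 at the reactant end of the path beside a charge of -0.17 e on C5 at the transition state. Its neighbour in the double bond shows a charge of -0.10 e on C7 at the reactant end of the path beside a charge of -0.11 e on C7 at the transition state.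

How far along the way do the new bonds stand? C2-C5 has covered 32% of the way to its product bond order, and C3-C7 has covered 44% of the way to its product bond order. On average the two forming bonds stand at 38% of their change in bond order, and the structure has a synchronicity of 0.85 at the transition state.

That brings you to the look of the saddle point. The blind forecast that the transition state would be central does not hold: this is an early transition state.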